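I start where the forecaster started: it pictured a hydroxyl group walking across the framework. I write the reactant down, `C[C:8](=[C:5](N)N)[NH:9][CH2:6][OH:3]`, and the product, `C/[C:8]([C:5](N)(N)[OH:3])=[NH+:9]/[CH2-:6]`. O3 sits on the methylene carbon C6. It ends on C5, the carbon that bears two amino groups. So C6-O3 breaks and C5-O3 forms. The atoms O3, C6, N9, C8 and C5 close a ring of five at the transition state. The product as drawn has a positive formal charge on N9 and a negative one on C6.

Now the forecaster's reasoning, step by step. The forecaster reasoned that the product, with its separated charges, should lie well above the neutral reactant when nothing surrounds it. It reasoned that a climb of that kind should put the transition state close to the product in character. To the forecaster the new bond to C5 would therefore be fairly well made, and it thought the old bond to C6 would be stretched well past its normal length. The forecaster judged hydroxide to be a poor leaving group from a saturated carbon. It thought the negative carbon left behind would get only weak support from the neighbouring positive nitrogen. The forecaster concluded that the barrier should be very high, and it expected that barrier to stand near or somewhat above the reaction energy.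

I move on to the calculation. Geometry comes before energy. At the reactant end the calculation gives a C6-O3 distance of 1.43 Å at the reactant end of the path. The saddle point shows lengths of 1.72 Å for C5-O3 and 1.83 Å for C6-O3 at the transition state. At the far end the calculation gives a C5-O3 distance of 1.43 Å at the product end of the path. The saddle point has a single imaginary frequency of 547i cm-1. On the shape of the path, along the path the bonds change in one stage.

How far have the two bonds gone? I need a convention here: the bond orders are of Wiberg's kind, in the IAO basis and the charges are IAO charges, at B3LYP-D3(BJ)/def2-SVP. The calculation gives C5-O3 with a bond order of 0.56 at the transition state and C6-O3 with a bond order of 0.47. On the average of the pair, the two forming and breaking bonds have made 56% of their change in bond order on average. I look at the charges too. The calculation puts C5 with a charge of 0.19 e at the reactant end of the path and C5 with a charge of 0.37 e at the transition state. For the oxygen it gives O3 with a charge of -0.56 e at the reactant end of the path and O3 with a charge of -0.52 e at the transition state.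

Now the energies. The convention once: energies are given in electronic energy at ωB97M-V/def2-TZVP//B3LYP-D3(BJ)/def2-SVP in the gas phase, unless something else is named, and a barrier is counted from the minimum at the reactant end of the path. The calculation gives a barrier of 69.3 kcal/mol in electronic energy above the minimum at the reactant end of the path at ωB97M-V/def2-TZVP//B3LYP-D3(BJ)/def2-SVP in the gas phase. For the whole step it gives a reaction energy of 33.3 kcal/mol in electronic energy between the minima at the two ends of the path at ωB97M-V/def2-TZVP//B3LYP-D3(BJ)/def2-SVP in the gas phase. At this level the barrier stands further above the reaction energy than the forecaster expected.

I go through the verdicts item by item. On the height of the climb: the blind forecast of 55.0 kcal/mol for the barrier in electronic energy above the minimum at the reactant end of the path at ωB97M-V/def2-TZVP//B3LYP-D3(BJ)/def2-SVP in the gas phase came out 14.3 kcal/mol too low. On the place of the saddle point along the path: the blind forecast that the transition state would be late does not hold: the transition state is central. On the forming bond: the blind forecast of 1.85 Å for C5-O3 at the transition state came out 0.13 Å too long, which counts as a hit. On the breaking bond: the forecast of 2.05 Å for C6-O3 came out 0.22 Å too long.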